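Start with the drawing: `COC/[CH:5]=[CH:6]/[CH:1]=[CH2:7].FC(F)C[CH:4]=[O:9]>>COC[C@H:5]1[CH:6]=[CH:1][CH2:7][O:9][C@@H:4]1CC(F)F`. The diene `[CH2:7]=[CH:1]/[CH:6]=[CH:5]/COC` has a methoxymethyl group on C5 and a bare methylene end at C7. The aldehyde carbon C4 carries a hydrogen, its oxygen O9 and one methylene. On that methylene stands the group that changes: difluoromethyl in one member and oxazol-2-yl in the other, whose aldehyde is `[O:9]=[CH:4]Cc1ncco1`. The changed group stands on no reacting atom but on a neighbour of one: the methylene lies between it and C4. Two bonds form, C5-C4 and C7-O9, and a ring of six atoms closes. In that ring C6-C1 rises to a double bond, while C5-C6, C1-C7 and C4-O9 drop to single bonds.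

The forecaster reasoned that the barrier would depend mainly on how low the carbonyl acceptor orbital would sit. It thought the two fluorines would lower that level through the single methylene. It expected the oxazole ring to pull as well, but it reasoned that delocalization would dilute the pull. The forecaster concluded that the difluoromethyl member would have the lower barrier by a margin damped through that methylene.

Here the level is ωB97M-V/def2-TZVP//B3LYP-D3(BJ)/def2-SVP in the gas phase, energies are told in electronic energy and a barrier is measured from the separated molecules, save where something else is named. The blind forecast that the difluoromethyl member would have the lower barrier does not hold: the barrier in electronic energy above the separated molecules at ωB97M-V/def2-TZVP//B3LYP-D3(BJ)/def2-SVP in the gas phase for the oxazol-2-yl member, 24.2 kcal/mol, is lower than that for the difluoromethyl member, 26.0 kcal/mol. Set side by side, the barrier in electronic energy above the separated molecules at ωB97M-V/def2-TZVP//B3LYP-D3(BJ)/def2-SVP in the gas phase of the oxazol-2-yl member lies 1.8 kcal/mol below that of the difluoromethyl member. For the size of the gap, the blind forecast of 1.2 kcal/mol for the gap by which the difluoromethyl member would lie below the other, both barriers taken in electronic energy above the separated molecules at ωB97M-V/def2-TZVP//B3LYP-D3(BJ)/def2-SVP in the gas phase, came out 3.0 kcal/mol too large.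

Now to the transition state of each member, and to the two new bonds C5-C4 and C7-O9 in it. At the transition state of each member the reacting atoms form a ring of six atoms, in the exo shape. Bond orders are Wiberg bond orders in the IAO basis, at B3LYP-D3(BJ)/def2-SVP. Along the path, the transition state is central in both members. On the two forming bonds, the two members are about the same in the mean share of their change in bond order that the two forming bonds have made, the share of its change in bond order that C5-C4 has made, the share of its change in bond order that C7-O9 has made and the synchronicity, all at the transition state.

The step ends at the closed ring. The difluoromethyl product `COC[C@H]1C=CCO[C@@H]1CC(F)F` stands at the end of the step with a reaction energy of -28.4 kcal/mol in electronic energy between the separate, relaxed molecules of the two sides at ωB97M-V/def2-TZVP//B3LYP-D3(BJ)/def2-SVP in the gas phase for the difluoromethyl member. The oxazol-2-yl product `COC[C@H]1C=CCO[C@@H]1Cc1ncco1` comes with a reaction energy of -29.4 kcal/mol in electronic energy between the separate, relaxed molecules of the two sides at ωB97M-V/def2-TZVP//B3LYP-D3(BJ)/def2-SVP in the gas phase for the oxazol-2-yl member. Last of all, the barrier in electronic energy above the separated molecules at B3LYP-D3(BJ)/def2-SVP in the gas phase for the difluoromethyl member, 17.4 kcal/mol, is higher than that for the oxazol-2-yl member, 16.3 kcal/mol.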